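The reaction `CS(=O)(=O)[N:1]=[N+:7]=[N-:9].CN(C)/[CH:8]=[CH:5]/C#N>>CN(C)[C@@H:8]1[N:1](S(C)(=O)=O)[N:7]=[N:9][C@H:5]1C#N` brings two substituted partners together. On the azide, N1 bears the methylsulfonyl group; on the alkene, C8 bears the dimethylamino group and C5 the cyano group. As drawn, from left to right, this step is a 1,3-dipolar cycloaddition of an azide to an alkene. As drawn, N1-C8 and N9-C5 are the two new bonds, and a ring of five atoms closes. C8-C5 drops to a single bond, and N1-N7 drops to a single bond.

The structures leave two questions open. How high is the saddle point between the two ends of this step, and which of the numbers for that one saddle point is meant by "the barrier"? This discussion keeps to the setting, unless another is named: electronic energy, ωB97M-V/def2-TZVP//B3LYP-D3(BJ)/def2-SVP, the gas phase, with a barrier measured from the separated molecules. There the calculation finds a barrier of 13.1 kcal/mol above the separated molecules, in electronic energy at ωB97M-V/def2-TZVP//B3LYP-D3(BJ)/def2-SVP in the gas phase.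

The first correction to the bare electronic energy is the zero-point energy. That correction leaves a barrier of 14.3 kcal/mol above the separated molecules, in electronic energy with zero-point energy at ωB97M-V/def2-TZVP//B3LYP-D3(BJ)/def2-SVP in the gas phase. The enthalpy of activation is the enthalpy of the saddle point minus that of the starting point. For this step the computed value is a barrier of 13.6 kcal/mol above the separated molecules, in enthalpy at ωB97M-V/def2-TZVP//B3LYP-D3(BJ)/def2-SVP in the gas phase. Free energy comes next, with a barrier of 27.8 kcal/mol above the separated molecules, in free energy (harmonic, 1 atm) at ωB97M-V/def2-TZVP//B3LYP-D3(BJ)/def2-SVP in the gas phase. The treatment of the low modes is a further choice, and it brings a barrier of 28.5 kcal/mol above the separated molecules, in free energy (low modes after Grimme, 1 atm) at ωB97M-V/def2-TZVP//B3LYP-D3(BJ)/def2-SVP in the gas phase. The standard state is the last choice, and the harmonic treatment there gives a barrier of 25.9 kcal/mol above the separated molecules, in free energy (harmonic, 1 M) at ωB97M-V/def2-TZVP//B3LYP-D3(BJ)/def2-SVP in the gas phase. The low-mode treatment at that standard state gives a barrier of 26.7 kcal/mol above the separated molecules, in free energy (low modes after Grimme, 1 M) at ωB97M-V/def2-TZVP//B3LYP-D3(BJ)/def2-SVP in the gas phase.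

Each of these barriers starts from the separated molecules. The count can also start from the complex that the two partners form, the minimum at the reactant end of the path. From that minimum the calculation finds a barrier of 22.3 kcal/mol above the complex of the two partners, in electronic energy at ωB97M-V/def2-TZVP//B3LYP-D3(BJ)/def2-SVP in the gas phase. Its free-energy counterpart is a barrier of 23.9 kcal/mol above the complex of the two partners, in free energy (low modes after Grimme, 1 atm) at ωB97M-V/def2-TZVP//B3LYP-D3(BJ)/def2-SVP in the gas phase. How far apart do the two zeros lie on the geometry level? Counted from the complex of the two partners the barrier in electronic energy at B3LYP-D3(BJ)/def2-SVP in the gas phase is 12.6 kcal/mol higher than counted from the separated molecules. Keep basis-set superposition in mind: with a double-zeta basis, partners that sit close use each other's basis functions, so the complex and the saddle point both come out a few kcal/mol too low relative to the separated molecules.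

What remains is where the step leads, the ring `CN(C)[C@H]1[C@H](C#N)N=NN1S(C)(=O)=O`. The path has a -2.6 kcal/mol reaction energy between the minima at the two ends of the path, in electronic energy at B3LYP-D3(BJ)/def2-SVP in the gas phase. The step has a -8.3 kcal/mol reaction energy between the minima at the two ends of the path, in electronic energy at ωB97M-V/def2-TZVP//B3LYP-D3(BJ)/def2-SVP in the gas phase.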